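`COC(=O)[C:1](C#N)=[N+:2]=[N-:8].CO[CH:6]=[CH2:4]`

Two new bonds, C1-C6 and N8-C4, have to be made in `COC(=O)[C:1](C#N)=[N+:2]=[N-:8].CO[CH:6]=[CH2:4]>>COC(=O)[C@@:1]1(C#N)[N:2]=[N:8][CH2:4][C@H:6]1OC`. C1-N2 drops to a single bond, and C6-C4 drops to a single bond. N2-N8 is drawn double on both sides of the arrow. Nothing comes apart entirely: every pair of atoms bonded on the left stays bonded on the right.

What does each partner bring? The diazo compound `COC(=O)[C:1](C#N)=[N+:2]=[N-:8]` holds C1, which carries a methyl ester group and a cyano group and is double-bonded to N2; N2 is double-bonded in turn to the terminal N8. N2 bears a formal positive charge and N8 a formal negative one. The alkene `[CH2:4]=[CH:6]OC`, methyl vinyl ether, holds the carbon-carbon double bond C6-C4: C6 carries one hydrogen and the methoxy group, and C4 is the methylene end.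

Which atom meets which? C1 bonds to C6, the carbon with the methoxy group, and N8 bonds to C4, the methylene end. The outer atoms of the chain C1, N2, N8 each gain a bond to one carbon of the alkene, and N2 in the middle gains none.

What does the product look like? In `COC(=O)[C@@:1]1(C#N)[N:2]=[N:8][CH2:4][C@H:6]1OC` the chain closes a five-membered ring: C1, N2, N8, C4, C6 and back to C1. The two nitrogens are adjacent in the ring, joined by a double bond, and neither bears a formal charge. C1 carries four different groups: the ester, the cyano group, N2 and C6. C6 carries the methoxy group, a hydrogen, C1 and C4. C4 is a ring methylene bonded to N8 and C6. C1 and C6 are both stereocentres, with the configuration as drawn.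

What shape does the crossing take? At the saddle point the reacting atoms form a ring of five atoms, and C1-C6 and N8-C4 form in the same step.

How high is that saddle point?

Each number in a solvent rests on single points at the gas-phase geometries, in electronic energy at B3LYP-D3(BJ)/def2-SVP, and is set against the gas phase; the barrier is counted from the complex of the two partners; up to 0.5 kcal/mol counts as about the same.

The calculation arrives at a barrier of 24.3 kcal/mol in the gas phase.

Acetonitrile lowers the barrier by 1.3 kcal/mol in the conductor-like model and lowers it by 2.6 kcal/mol in SMD. Toluene lowers the barrier by 0.7 kcal/mol in the conductor-like model and lowers it by 1.5 kcal/mol in SMD. In the conductor-like model the barrier comes out 0.6 kcal/mol lower in acetonitrile than in toluene.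

The charges are IAO charges. The labelled atoms are C1, N2 and N8 of the diazo compound and C4 and C6 of methyl vinyl ether as drawn; C1-C6 and N8-C4 form at them, C1-N2 and C6-C4 drop to single bonds, and N2-N8 is drawn double on both sides.

Signs aside, the labelled atoms bear 0.26 e less charge at the transition state than at the reactant end of the path. Take 100 steps computed alike whose labelled atoms bear over 0.10 e less charge, signs aside, at the transition state: acetonitrile in the conductor-like model lowers the barrier in 31 of them, leaves it about the same in 35 and raises it in 34; this step is among the 31 with the lower barrier; in SMD acetonitrile lowers this step's barrier.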